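The ring in which the bonds change holds six atoms at the saddle point of the step `C[C:7]([O:4][C@H:5](c1ccccc1F)[CH:1]=[CH2:3])=[CH2:8]>>C[C:7](=[O:4])[CH2:8][CH2:3]/[CH:1]=[CH:5]/c1ccccc1F`: C8, C7, O4, C5, C1 and C3, in a chair. In the reactant, O4 joins C7, which carries a methyl group and the methylene end C8, to C5, which carries the fluorinated phenyl ring and the vinyl group C1-C3. C8-C3 is the new bond, and O4-C5 breaks. C7-O4 rises to a double bond and C5-C1 rises to a double bond, while C8-C7 and C1-C3 each drop to a single bond. The product has a ketone at C7 and a double bond between C1 and C5.

As drawn, from left to right, this step is a Claisen-type [3,3]-sigmatropic rearrangement of an allyl vinyl or allyl aryl ether, sulfide or amine.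

The saddle point and the minima on both sides were optimised at B3LYP-D3(BJ)/def2-SVP, and every other level named here is a single point on those geometries. How high is the barrier at each level? How far does the number differ from level to level? And what is the reaction energy at each? Unless something else is named, an energy here is an electronic energy at B3LYP-D3(BJ)/def2-SVP in the gas phase and a barrier is counted from the reactant at its lowest located minimum.

Three of the single-point levels share one functional and differ in basis set. Among them, going from B3LYP-D3(BJ)/def2-SVP to M06-2X/6-31G(d)//B3LYP-D3(BJ)/def2-SVP, in electronic energy in the gas phase, raises the barrier, counted from the reactant at its lowest located minimum, by 7.1 kcal/mol. With the next basis set, going from B3LYP-D3(BJ)/def2-SVP to M06-2X/6-311+G(d,p)//B3LYP-D3(BJ)/def2-SVP, in electronic energy in the gas phase, raises the barrier, counted from the reactant at its lowest located minimum, by 6.5 kcal/mol. With the third, going from B3LYP-D3(BJ)/def2-SVP to M06-2X/def2-TZVP//B3LYP-D3(BJ)/def2-SVP, in electronic energy in the gas phase, raises the barrier, counted from the reactant at its lowest located minimum, by 6.9 kcal/mol. The remaining level carries a different functional, and going from B3LYP-D3(BJ)/def2-SVP to PBE0-D3(BJ)/def2-TZVP//B3LYP-D3(BJ)/def2-SVP, in electronic energy in the gas phase, raises the barrier, counted from the reactant at its lowest located minimum, by 1.4 kcal/mol.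

Now the barriers themselves. The rearrangement starts from a barrier that comes to 23.6 kcal/mol in electronic energy above the reactant at its lowest located minimum at B3LYP-D3(BJ)/def2-SVP in the gas phase. Next comes a barrier that comes to 30.7 kcal/mol in electronic energy above the reactant at its lowest located minimum at M06-2X/6-31G(d)//B3LYP-D3(BJ)/def2-SVP in the gas phase. Beside it stands a barrier that comes to 30.1 kcal/mol in electronic energy above the reactant at its lowest located minimum at M06-2X/6-311+G(d,p)//B3LYP-D3(BJ)/def2-SVP in the gas phase. Then comes a barrier that comes to 30.5 kcal/mol in electronic energy above the reactant at its lowest located minimum at M06-2X/def2-TZVP//B3LYP-D3(BJ)/def2-SVP in the gas phase. The same saddle point also carries a barrier that comes to 25.0 kcal/mol in electronic energy above the reactant at its lowest located minimum at PBE0-D3(BJ)/def2-TZVP//B3LYP-D3(BJ)/def2-SVP in the gas phase.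

Now the reaction energies, in the same order of levels. The step has a reaction energy of -22.9 kcal/mol in electronic energy between the reactant and the product, each at its lowest located minimum at B3LYP-D3(BJ)/def2-SVP in the gas phase. Next comes a reaction energy of -21.8 kcal/mol in electronic energy between the reactant and the product, each at its lowest located minimum at M06-2X/6-31G(d)//B3LYP-D3(BJ)/def2-SVP in the gas phase. Beside it stands a reaction energy of -21.0 kcal/mol in electronic energy between the reactant and the product, each at its lowest located minimum at M06-2X/6-311+G(d,p)//B3LYP-D3(BJ)/def2-SVP in the gas phase. Then comes a reaction energy of -20.1 kcal/mol in electronic energy between the reactant and the product, each at its lowest located minimum at M06-2X/def2-TZVP//B3LYP-D3(BJ)/def2-SVP in the gas phase. The step closes with a reaction energy of -23.6 kcal/mol in electronic energy between the reactant and the product, each at its lowest located minimum at PBE0-D3(BJ)/def2-TZVP//B3LYP-D3(BJ)/def2-SVP in the gas phase.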